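Everything starts from two structures: `C[C:6](=O)[C@@:2]1(C)[CH:7]=[CH:5][C:3](C=O)=[CH:8]1>>C[C:6](=O)[C@H:8]1[C:2](C)=[CH:7][CH:5]=[C:3]1C=O`. The forecaster thought of the acetyl group as a particularly good migrating group. As drawn, from left to right, this step is a [1,5]-sigmatropic shift of an acyl group around a cyclopentadiene ring.

What can be read off the drawing before anything is computed? The five-membered ring holds C2, C7, C5, C3 and C8. C2 carries a methyl group and the acetyl group, whose carbonyl carbon is C6. C8 is the ring neighbour of C2 and bears a hydrogen, and the formyl group stands on C3. C6-C2 breaks and the new bond C6-C8 forms. C2-C7 and C3-C5 each rise to a double bond, while C8-C3 and C5-C7 each drop to a single bond.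

What barrier should such a step cost? The forecaster reasoned that the carbonyl carbon could interact with the ring through its empty antibonding orbital while the carbon-oxygen bond polarised. It pictured a bridged acyl unit spanning C2 and C8. The forecaster concluded that the barrier would lie below that of a methyl group moving around the same ring.

Where should the saddle point stand between the two sides? Both sides would keep a conjugated diene, and the forecaster mistakenly placed the formyl group on its terminus in both, though in the reactant it stands on an inner carbon of the diene. The forecaster judged that the two sides would lie close in energy. A slight slope toward the product was expected, with a quaternary carbon giving way to a tertiary one. A roughly symmetric transition state placed centrally on the path should come of that. The forecaster also expected C6-C2 and C6-C8 to be stretched beyond a normal single bond, with C6-C2 marginally shorter than C6-C8.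

Each of these claims needs its own test. Does the calculation reach a saddle point between the two structures? The optimised structure has a single imaginary frequency of 461i cm-1, and along the path the bonds change in one stage.

How stretched is the bond that is being lost? The path opens with a C6-C2 distance of 1.57 Å at the reactant end of the path, and the saddle point has a C6-C2 distance of 1.94 Å at the transition state. The forecast of 2.12 Å for C6-C2 is 0.18 Å longer than the calculated value.

The new bond needs the same check, read from the other side. The path closes with a C6-C8 distance of 1.55 Å at the product end of the path, and the saddle point has a C6-C8 distance of 1.98 Å at the transition state. The forecast of 2.20 Å for C6-C8 is 0.22 Å longer than the calculated value. Set side by side, C6-C8 at the transition state, 1.98 Å, is longer than C6-C2, 1.94 Å.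

What does it cost to reach this structure? An energy means nothing until its terms are fixed: the level is ωB97M-V/def2-TZVP//B3LYP-D3(BJ)/def2-SVP in the gas phase and the energies are given in electronic energy, unless something else is named; a barrier is counted from the reactant at its lowest located minimum. The climb comes out as a 19.9 kcal/mol barrier in electronic energy above the reactant at its lowest located minimum at ωB97M-V/def2-TZVP//B3LYP-D3(BJ)/def2-SVP in the gas phase. The blind forecast of 22.0 kcal/mol for the barrier in electronic energy above the reactant at its lowest located minimum at ωB97M-V/def2-TZVP//B3LYP-D3(BJ)/def2-SVP in the gas phase lies 2.1 kcal/mol over the calculated value. The step as a whole comes with a reaction energy in electronic energy between the separate, relaxed molecules of the two sides at ωB97M-V/def2-TZVP//B3LYP-D3(BJ)/def2-SVP in the gas phase that comes to -5.6 kcal/mol. At this level the step runs further downhill than the forecast of two sides close in energy suggested.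

That leaves the place of the saddle point on the path, and lengths alone cannot settle it. Bond orders are needed too: bond orders are Wiberg bond orders in the IAO basis and charges are IAO charges, at B3LYP-D3(BJ)/def2-SVP. The two bonds at the reacting carbon C6 carry a C6-C2 bond order of 0.42 at the transition state and a C6-C8 bond order of 0.36. One pair of ring bonds shows a C2-C7 bond order of 1.26 and a C3-C5 bond order of 1.31. The other pair shows a C8-C3 bond order of 1.32 and a C5-C7 bond order of 1.51.

How far has each changing bond come? C6-C2 has made 54% of its change in bond order, and C6-C8 has made 38% of its change in bond order. On average the two forming and breaking bonds stand at 46% of their change in bond order. The motion across the saddle point has its own measure: C6-C2 makes up 52% of the stretching of the two forming and breaking bonds in the imaginary mode. The blind forecast that the transition state would be central holds: the transition state is central.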